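At the reactant end of the path stand two molecules, `ClC#[N+][N-]c1ccccc1` and `N#CC(F)(F)F`, and the reaction as drawn is `Cl[C:7]#[N+:2][N-:9]c1ccccc1.FC(F)(F)[C:3]#[N:4]>>FC(F)(F)[c:3]1[n:9](-c2ccccc2)[n:2][c:7](Cl)[n:4]1`. The step drawn here, read from left to right, is a 1,3-dipolar cycloaddition of a nitrile imine to a nitrile.

In the nitrile imine, C7 carries the chlorine and is drawn with a triple bond to N2, which bears the positive formal charge. N2 is joined to N9, which bears the negative formal charge and the phenyl group. In the nitrile, C3 carries the trifluoromethyl group and is drawn with a triple bond to N4.

Two bonds form: C7-N4 and N9-C3. They close the five-membered ring of the drawn product, `FC(F)(F)[c:3]1[n:4][c:7](Cl)[n:2][n:9]1-c1ccccc1`, which runs C3, N9, N2, C7, N4 and back to C3. The links N2-N9, C7-N2 and N4-C3 stay as bonds of that ring. C3 keeps the trifluoromethyl group, C7 the chlorine and N9 the phenyl group.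

What follows is electronic energy at B3LYP-D3(BJ)/def2-SVP in the gas phase wherever nothing else is named, with each barrier counted from the complex of the two partners. Bond orders are Wiberg bond orders in the IAO basis. Watch C7 with N4 and N9 with C3: at 1% of the stretch of the path in which the bonds change the electronic energy at B3LYP-D3(BJ)/def2-SVP in the gas phase is 3.9 kcal/mol above the complex of the two partners, with C7-N4 at 2.52 Å (bond order 0.07), N9-C3 at 2.51 Å (0.08).

Now the top of the climb. Where does the transition state lie? The transition state comes at 29% of the stretch of the path in which the bonds change.

The ring atoms C7, N4, N9 and C3 are the next to look at. How far have the two forming bonds come at that point? The two forming bonds have made 15% of their change in bond order at the transition state, on average: by that measure (under 40% early, over 60% late) it is early; where it lies on the way, in per cent of the stretch, is another measure.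

The same transition state also has a height. How high is it? The calculation finds a barrier of 5.8 kcal/mol in electronic energy above the complex of the two partners at B3LYP-D3(BJ)/def2-SVP in the gas phase. Right beside it stands a barrier of 7.6 kcal/mol in electronic energy above the complex of the two partners at ωB97M-V/def2-TZVP//B3LYP-D3(BJ)/def2-SVP in the gas phase. The path runs in one stage.

Past the transition state the same four atoms stay in view. What stands between C7 and N4, and between N9 and C3, on the far side? At 48% of the stretch of the path in which the bonds change the electronic energy at B3LYP-D3(BJ)/def2-SVP in the gas phase is 2.3 kcal/mol above the complex of the two partners, with C7-N4 at 1.99 Å (bond order 0.46), N9-C3 at 2.06 Å (0.41). At 48% of that stretch the path is not yet at its end: the energy there lies 85.7 kcal/mol above the minimum at the product end of the path. The path as a whole has a reaction energy of -83.4 kcal/mol in electronic energy between the minima at the two ends of the path at B3LYP-D3(BJ)/def2-SVP in the gas phase.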